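The forecaster could see the two drawn reactants, the two products and the bonds that change; it saw no energy, no distance and no bond order. Partner A is `CC(=O)O[CH:2]=[C:6](C)C`, which bears C2 and C6, and partner B is `C[C:5](=[O:9])[O:4][OH:10]`, which bears H10, O4, C5, O9 and O10. In the drawn structures C6 carries two methyl groups and C2 carries one hydrogen and the acetoxy oxygen. O10 is the outer oxygen of the peroxy acid and bears H10, O4 links O10 to the carbonyl carbon C5, and O9 is the carbonyl oxygen. In the product O10 bridges C2 and C6 in a three-membered ring, and acetic acid leaves with the former H10 on O9. The bonds C2-O10, C6-O10 and H10-O9 form, while O10-H10 and O10-O4 break.

The forecaster pictured a single motion in which O10 would be handed to both carbons while the peroxide bond opened and H10 moved across to O9. The forecaster reasoned that the two methyl groups and the acetoxy oxygen should feed electron density into the double bond. It reasoned that the alkene should therefore be a good nucleophile, and it expected a low barrier for this type of reaction. For the peroxide bond the forecaster expected a clear stretch short of full cleavage. The migrating hydrogen was expected to be partly shared between O10 and O9, so that O10-H10 should already be lengthened. The forecaster thought that a strong release of energy should pull the saddle point toward the reactants as far as the carbon-oxygen bonds are concerned. It thought that peroxide cleavage and proton transfer would pull the other way, and it concluded that the transition state should be central.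

The geometry comes before the energies. The peroxide bond starts from an O10-O4 distance of 1.43 Å at the reactant end of the path, and the optimised saddle point has an O10-O4 distance of 1.84 Å at the transition state. On this bond, the forecast of 1.85 Å for O10-O4 is 0.01 Å longer than the calculated value and counts as a hit. The bond to hydrogen begins with an O10-H10 distance of 0.99 Å at the reactant end of the path and shows an O10-H10 distance of 1.01 Å at the transition state. The forecast of 1.15 Å for O10-H10 is 0.14 Å longer than the calculated value and counts as a hit. On the receiving side of the proton, O10-H10 at the transition state, 1.01 Å, is shorter than H10-O9, 1.63 Å. For the two contacts of O10 to carbon, C2-O10 at the transition state, 2.10 Å, and C6-O10, 2.10 Å, are about the same.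

For the height of the saddle point a convention is needed: the level is ωB97M-V/def2-TZVP//B3LYP-D3(BJ)/def2-SVP in the gas phase and the energies are given in electronic energy, unless something else is named; a barrier is counted from the separated molecules. At the level of the geometry itself the climb comes out as a 9.2 kcal/mol barrier in electronic energy above the separated molecules at B3LYP-D3(BJ)/def2-SVP in the gas phase. The single-point energy on that geometry gives a 20.3 kcal/mol barrier in electronic energy above the separated molecules at ωB97M-V/def2-TZVP//B3LYP-D3(BJ)/def2-SVP in the gas phase. As to the barrier, the blind forecast of 13.0 kcal/mol for the barrier in electronic energy above the separated molecules at ωB97M-V/def2-TZVP//B3LYP-D3(BJ)/def2-SVP in the gas phase lies 7.3 kcal/mol under the calculated value. The split of the climb between the two molecules is uneven, because the electronic distortion energy of partner B at B3LYP-D3(BJ)/def2-SVP in the gas phase, 26.9 kcal/mol, is larger than that of partner A, 2.1 kcal/mol. Against that cost stands an electronic interaction energy of -19.7 kcal/mol between the two distorted partners at the transition state at B3LYP-D3(BJ)/def2-SVP in the gas phase.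

What remains is the place of the saddle point on the path. Here bond orders are Wiberg bond orders in the IAO basis and charges are IAO charges, at B3LYP-D3(BJ)/def2-SVP. Among the breaking bonds, O10-O4 stands at 48% of its change in bond order at the transition state, whereas O10-H10 stands at 9% of its change in bond order. Among the forming bonds, C2-O10 stands at 28% of its change in bond order, C6-O10 stands at 31% of its change in bond order and H10-O9 stands at 12% of its change in bond order. Over the whole set, the several forming and breaking bonds have made 26% of their change in bond order on average. The blind forecast that the transition state would be central does not hold: the saddle point is early.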